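`CC(C)[C:5]([O:7][CH2:3][CH:6]=[CH2:1])=[S:9]>>CC(C)[C:5](=[O:7])[S:9][CH2:1][CH:6]=[CH2:3]`

`FC(F)(F)[C:5]([O:7][CH2:3][CH:6]=[CH2:1])=[S:9]>>FC(F)(F)[C:5](=[O:7])[S:9][CH2:1][CH:6]=[CH2:3]`

The two reactions drawn here belong to one class: read from left to right, each is a [3,3] rearrangement of an O-allylic thiono compound to the S-allylic thiolo compound, drawn as one step.

One group separates the two structures: C5 carries an isopropyl group in the isopropyl member and a trifluoromethyl group in the trifluoromethyl member. The rest of the drawing is common to both reactions. In each reactant, C5 is double-bonded to S9 and single-bonded to O7, and O7 carries an allyl chain. That chain runs from the methylene carbon C3 through C6 to the methylene end C1, with a double bond between C6 and C1. The path from S9 through C5, O7, C3 and C6 to C1 spans six atoms, and a bond between S9 and C1 closes them into a ring. In both reactions, S9-C1 forms and O7-C3 breaks. C5-O7 rises to a double bond and S9-C5 drops to a single bond. Along the chain, C3-C6 rises to a double bond and C6-C1 drops to a single bond. C5 is an end of neither the forming nor the breaking bond. It is bonded directly to S9 and O7, so the varied group sits next to the two atoms that gain and lose a bond. Each product is a thiolo compound: O7 is the carbonyl oxygen on C5, S9 bears the allyl chain through C1, and C3 is the new methylene end.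

The two barriers have one kind of zero: the reactant at its lowest located minimum; the barriers are told in electronic energy, in the gas phase; at 1.0 kcal/mol or less a gap counts as too close to call; both levels are asked on one set of geometries, optimised at B3LYP-D3(BJ)/def2-SVP.

The barriers at B3LYP-D3(BJ)/def2-SVP are 27.6 kcal/mol for the isopropyl member and 24.9 kcal/mol for the trifluoromethyl member; the trifluoromethyl member's is the lower by 2.7 kcal/mol.

The isopropyl member's barrier stands at 32.9 kcal/mol and the trifluoromethyl member's at 29.4 kcal/mol at ωB97M-V/def2-TZVP: the trifluoromethyl member has the lower one, by 3.5 kcal/mol.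

The change from B3LYP-D3(BJ)/def2-SVP to ωB97M-V/def2-TZVP moves the isopropyl member's barrier by +5.3 kcal/mol and the trifluoromethyl member's by +4.5 kcal/mol; the gap, the trifluoromethyl member's barrier less the isopropyl member's, goes from -2.7 kcal/mol to -3.5 kcal/mol: a move of 0.8 kcal/mol.

Taking the counted pairs of the class together, 143 pairs of 121 reactions, the median size of a barrier's move is 5.1 kcal/mol, that of a gap's move 0.4 kcal/mol; 0.8 kcal/mol or less holds for eight of ten gaps; where the gap is called at B3LYP-D3(BJ)/def2-SVP, in 79 pairs, the order holds at ωB97M-V/def2-TZVP in 68, turns in none and is too close to call in 11; the count holds this pair too.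

When a further pair of the class is taken up, what the gap is at B3LYP-D3(BJ)/def2-SVP serves as the estimate at ωB97M-V/def2-TZVP, and 0.8 kcal/mol is what eight of ten keep within; a single barrier is another matter: its median move, 5.1 kcal/mol, is at least twice the gap's, 0.4 kcal/mol; these numbers are on the change of level alone, not on how true either level is.

The gap of this pair moves by 0.8 kcal/mol, which lies within the 0.8 kcal/mol of eight in ten; the pair's order holds: the trifluoromethyl member has the lower barrier at B3LYP-D3(BJ)/def2-SVP and at ωB97M-V/def2-TZVP.

How often such an estimate holds was counted on some computed cases of the class; for further cases it may hold less often.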